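Start with the drawing: `CC(=O)N1[CH2:8][CH:9]=[C:6](c2cccc([N+](=O)[O-])c2)[CH2:7]1>>CC(=O)n1[cH:8][cH:9][c:6](-c2cccc([N+](=O)[O-])c2)[cH:7]1.[H][H]`. The ring nitrogen carries an acetyl group and stands between the two saturated carbons, C8 with H8 and C7 with H7. C8 is joined to C9, C9 is double-bonded to C6, and C6 carries a phenyl ring with a nitro group in the meta position. C6 is also joined to C7. As drawn, H8-H7 forms, and H8-C8 and C7-H7 break.

The step drawn here, read from left to right, is a loss of dihydrogen from a five-membered ring (a 1,4-elimination across the ring).

From the structures one would expect H8 and H7 to leave together in a single move. The forecaster reasoned that two strong carbon-hydrogen bonds would have to be largely broken while the payback from the new bond and the new ring was still to come. It expected a tight transition state and a hard climb. The acetyl group should draw the nitrogen lone pair into the amide, and that should raise the barrier and make the reaction less favourable. The forecaster reasoned that the new ring would repay part of the cost of trading two carbon-hydrogen bonds for one bond between hydrogens; it concluded that the step would end uphill.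

For the energies, unless something else is named, an energy here is an electronic energy at ωB97M-V/def2-TZVP on geometries from B3LYP-D3(BJ)/def2-SVP in the gas phase and a barrier is counted from the reactant at its lowest located minimum. The climb itself comes out as a barrier of 60.6 kcal/mol above the reactant at its lowest located minimum, in electronic energy at ωB97M-V/def2-TZVP//B3LYP-D3(BJ)/def2-SVP in the gas phase. The blind forecast of 52.0 kcal/mol for the barrier in electronic energy above the reactant at its lowest located minimum at ωB97M-V/def2-TZVP//B3LYP-D3(BJ)/def2-SVP in the gas phase proved 8.6 kcal/mol too low.

The method used for those geometries returns a barrier of 57.9 kcal/mol above the reactant at its lowest located minimum, in electronic energy at B3LYP-D3(BJ)/def2-SVP in the gas phase. Another method on the same structures returns a barrier of 62.4 kcal/mol above the reactant at its lowest located minimum, in electronic energy at B3LYP/6-31G(d)//B3LYP-D3(BJ)/def2-SVP in the gas phase. Set against B3LYP-D3(BJ)/def2-SVP, B3LYP/6-31G(d)//B3LYP-D3(BJ)/def2-SVP raises the barrier, counted from the reactant at its lowest located minimum, by 4.5 kcal/mol; both barriers are in electronic energy in the gas phase. A further method comes to a barrier of 60.8 kcal/mol above the reactant at its lowest located minimum, in electronic energy at B3LYP-D3(BJ)/6-31G(d)//B3LYP-D3(BJ)/def2-SVP in the gas phase. Set against B3LYP-D3(BJ)/def2-SVP, B3LYP-D3(BJ)/6-31G(d)//B3LYP-D3(BJ)/def2-SVP raises the barrier, counted from the reactant at its lowest located minimum, by 2.9 kcal/mol; both barriers are in electronic energy in the gas phase.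

That leaves the product side: the ring with its acetyl and nitrophenyl groups still in place, plus dihydrogen. The geometry method reports a reaction energy that comes to 14.4 kcal/mol between the minima at the two ends of the path, in electronic energy at B3LYP-D3(BJ)/def2-SVP in the gas phase. The path ends on a reaction energy that comes to 15.9 kcal/mol between the minima at the two ends of the path, in electronic energy at ωB97M-V/def2-TZVP//B3LYP-D3(BJ)/def2-SVP in the gas phase. The separated species show a reaction energy that comes to 17.2 kcal/mol between the separate, relaxed molecules of the two sides, in electronic energy at ωB97M-V/def2-TZVP//B3LYP-D3(BJ)/def2-SVP in the gas phase. The blind forecast of 6.0 kcal/mol for the reaction energy in electronic energy between the separate, relaxed molecules of the two sides at ωB97M-V/def2-TZVP//B3LYP-D3(BJ)/def2-SVP in the gas phase proved 11.2 kcal/mol too low.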